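Can you walk me through this reaction from the two starting molecules to the ring, one bond at a time?

Gladly. Stay at the reactant end of the path for a moment and read the two structures as drawn: `CC(=O)[CH:1]=[N+:6]=[N-:3].CCC(=O)/[CH:4]=[CH:9]/C>>CCC(=O)[C@@H:4]1[C@@H:1](C(C)=O)[N:6]=[N:3][C@H:9]1C`. As drawn, from left to right, this step is a 1,3-dipolar cycloaddition of a diazo compound to an alkene.

Take the diazo compound on the left. C1 carries one hydrogen and a carbonyl group that bears a methyl group; C1 is double-bonded to N6, and N6 is double-bonded to the terminal N3. N6 has the formal positive charge and N3 the formal negative charge. Now the alkene. C4 and C9 share the double bond; C4 carries one hydrogen and a carbonyl group that bears an ethyl group, while C9 carries one hydrogen and a methyl group.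

Then read the right-hand side. Two bonds form, C1-C4 and N3-C9, and a ring of five atoms closes that runs C1, N6, N3, C9, C4 and back to C1. C1-N6 drops to a single bond, and C4-C9 drops to a single bond. N6 and N3 stand joined by a double bond in the ring, with no formal charge left on either atom.

We need two conventions for the numbers. Energies are given in electronic energy at B3LYP-D3(BJ)/def2-SVP in the gas phase and a barrier is counted from the complex of the two partners, unless something else is named. The bond orders are of Wiberg's kind, in the IAO basis and the charges are IAO charges.

Start with the two pairs of atoms, C1 with C4 and N3 with C9: once 3% of the stretch of the path in which the bonds change lies behind, the electronic energy at B3LYP-D3(BJ)/def2-SVP in the gas phase has come to 9.4 kcal/mol above the complex of the two partners; C1-C4 measures 2.68 Å (bond order 0.04), N3-C9 measures 2.51 Å (0.07).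

Where does the transition state lie? The transition state lies at 46% of the stretch of the path in which the bonds change.

How high does it stand? The calculation gives a 22.2 kcal/mol barrier above the complex of the two partners, in electronic energy at B3LYP-D3(BJ)/def2-SVP in the gas phase. Beside that figure stands a 24.3 kcal/mol barrier above the complex of the two partners, in electronic energy at ωB97M-V/def2-TZVP//B3LYP-D3(BJ)/def2-SVP in the gas phase.

What kind of transition state is it, then? Judged by how far the bond changes have come, the transition state is early. The path has a single stage.

Look again at C1-C4 and N3-C9, the two bonds that the ring needs: once 99% of the stretch of the path in which the bonds change lies behind, the electronic energy at B3LYP-D3(BJ)/def2-SVP in the gas phase has come to 8.3 kcal/mol below the complex of the two partners; C1-C4 measures 1.62 Å (bond order 0.90), N3-C9 measures 1.54 Å (0.94). Note that the point at 99% of that stretch is not the path's end: its energy stands 4.8 kcal/mol above the minimum at the product end of the path. For the step as a whole, the computed path has a reaction energy that comes to -13.1 kcal/mol between the minima at the two ends of the path, in electronic energy at B3LYP-D3(BJ)/def2-SVP in the gas phase. With the geometries unchanged, a better level, ωB97M-V/def2-TZVP, gives this step a reaction energy of -21.3 kcal/mol.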